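I start with what is drawn. `FC(F)[C:1]#[N+:5][S-:2]` has a difluoromethyl group on C1. C1 is bonded to N5, and N5 to S2. S2 carries nothing else. `C[C:6](c1cccnc1)=[CH2:7]` has a methyl group and a pyridyl ring on C6. C7, at the other end of the double bond, is a bare methylene end.

Now the fork. Each molecule offers two reacting ends. That gives two pairings. One puts the substituted carbon at carbon: C1-C6 forms and S2-C7 forms, `FC(F)[C:1]#[N+:5][S-:2].C[C:6](c1cccnc1)=[CH2:7]>>C[C@@:6]1(c2cccnc2)[C:1](C(F)F)=[N:5][S:2][CH2:7]1`. The other puts the substituted carbon at sulfur: C1-C7 forms and S2-C6 forms, `FC(F)[C:1]#[N+:5][S-:2].C[C:6](c1cccnc1)=[CH2:7]>>C[C@:6]1(c2cccnc2)[S:2][N:5]=[C:1](C(F)F)[CH2:7]1`. In both, C1-N5 drops to a double bond and C6-C7 drops to a single bond. Each product is a five-membered ring.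

What would the structures alone suggest? The forecaster reasoned that C1 would be the electrophilic end of the dipole. It reasoned that the difluoromethyl group would sharpen this. The forecaster thought that the occupied frontier orbital of the alkene would be concentrated on C7. It argued that the pyridyl ring on C6 would stabilize a deficit of electrons there. The forecaster expected that C1 would pair with C7 and sulfur with C6. It reasoned that a short carbon-carbon bond to C6 would bring the difluoromethyl group close to the methyl group and the pyridyl ring. The forecaster thought that the long sulfur bond would suit C6 better. The forecaster expected that the substituted carbon at sulfur path would have the lower barrier, with a clear gap to the other path.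

The level is ωB97M-V/def2-TZVP//B3LYP-D3(BJ)/def2-SVP in the gas phase and the energies are given in electronic energy, unless something else is named; a barrier is counted from the separated molecules. On the order of the two barriers, the blind forecast that the substituted carbon at sulfur path would have the lower barrier holds: the barrier in electronic energy above the separated molecules at ωB97M-V/def2-TZVP//B3LYP-D3(BJ)/def2-SVP in the gas phase on the substituted carbon at sulfur path, 4.5 kcal/mol, is lower than that on the substituted carbon at carbon path, 5.9 kcal/mol. I fix the gap next. The barrier in electronic energy above the separated molecules at ωB97M-V/def2-TZVP//B3LYP-D3(BJ)/def2-SVP in the gas phase of the substituted carbon at carbon path lies 1.4 kcal/mol above that of the substituted carbon at sulfur path. The substituted carbon at sulfur path is favoured over the substituted carbon at carbon path, of the paths computed. The blind forecast of 4.0 kcal/mol for the gap by which the substituted carbon at sulfur path would lie below the other, both barriers taken in electronic energy above the separated molecules at ωB97M-V/def2-TZVP//B3LYP-D3(BJ)/def2-SVP in the gas phase, came out 2.6 kcal/mol too large.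

Next question: what do the two products come to? The reaction energy in electronic energy between the separate, relaxed molecules of the two sides at ωB97M-V/def2-TZVP//B3LYP-D3(BJ)/def2-SVP in the gas phase on the substituted carbon at sulfur path, -58.1 kcal/mol, and that on the substituted carbon at carbon path, -57.5 kcal/mol, are about the same. One more look at the two barriers. The barrier in electronic energy above the separated molecules at B3LYP-D3(BJ)/def2-SVP in the gas phase on the substituted carbon at sulfur path, -2.6 kcal/mol, is lower than that on the substituted carbon at carbon path, 1.4 kcal/mol.

Now I go into the saddle points. Bond orders are Wiberg bond orders in the IAO basis and charges are IAO charges, at B3LYP-D3(BJ)/def2-SVP. The transition state is early in both paths. I take the forming bonds one path at a time. The calculation has 2.28 Å for C1-C6 and 2.66 Å for S2-C7 at the transition state of the substituted carbon at carbon path. S2-C7 and C1-C6 are about equally far along at the transition state of the substituted carbon at carbon path. The other path comes next. Its optimised structure has 2.19 Å for C1-C7 and 3.23 Å for S2-C6 at the transition state of the substituted carbon at sulfur path.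

Now the charges, starting at C1. The charge on C1 at the transition state of the substituted carbon at sulfur path, 0.05 e, and that at the transition state of the substituted carbon at carbon path, 0.06 e, are about the same. Then S2. The charge on S2 at the transition state of the substituted carbon at carbon path, 0.08 e, is more positive than that at the transition state of the substituted carbon at sulfur path, 0.00 e. Does the charge on S2 at the transition state go along with the barrier?

In this pair the lower barrier in electronic energy above the separated molecules at ωB97M-V/def2-TZVP//B3LYP-D3(BJ)/def2-SVP in the gas phase goes with the less positive charge on S2 at the transition state.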